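What can be trusted before any energy is the drawing, so that comes first. The molecule `C/[N+:10]([CH2-:2])=[CH:3]/[C:5](C)=[O:6]` carries an acetyl group on C3 and a methyl group on N10, with a formal negative charge on the methylene end C2. Its alkyne partner is either `CO[C:1]#[CH:7]`, with a methoxy group on C1, or `c1ccc([C:1]#[CH:7])nc1`, with a 2-pyridyl group on C1. The reaction of the first pair is `C/[N+:10]([CH2-:2])=[CH:3]/[C:5](C)=[O:6].CO[C:1]#[CH:7]>>CO[C:1]1=[CH:7][CH2:2][N:10](C)[C@H:3]1[C:5](C)=[O:6]`. The drawn product holds a five-membered ring. Two bonds form, C3-C1 and C2-C7. The group that changes sits on C1, an atom that gains a bond, and nothing else differs between the two members.

What should that one change do to the barrier? The forecaster reasoned that the empty orbital of the alkyne would take up electron density from the high-lying occupied orbital of the ylide. The forecaster argued that a 2-pyridyl group would pull that empty orbital down and spread the charge building at C1. A methoxy group was thought to raise the same orbital and to push electron density onto C1, though the latter is probably mistaken, as such a donor pushes density onto the far alkyne carbon, C7. The forecaster concluded that the 2-pyridyl member would have the lower barrier and that a definite gap would lie between the two members.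

Here the level is ωB97M-V/def2-TZVP//B3LYP-D3(BJ)/def2-SVP in the gas phase, energies are told in electronic energy and a barrier is measured from the separated molecules, save where something else is named. On the direction of the effect, the blind forecast that the 2-pyridyl member would have the lower barrier holds: the barrier in electronic energy above the separated molecules at ωB97M-V/def2-TZVP//B3LYP-D3(BJ)/def2-SVP in the gas phase for the 2-pyridyl member, 2.3 kcal/mol, is lower than that for the methoxy member, 4.9 kcal/mol. The blind forecast of 4.0 kcal/mol for the gap by which the 2-pyridyl member would lie below the other, both barriers taken in electronic energy above the separated molecules at ωB97M-V/def2-TZVP//B3LYP-D3(BJ)/def2-SVP in the gas phase, came out 1.4 kcal/mol too large, which counts as a hit.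

What is the gap itself? In the calculation, the barrier in electronic energy above the separated molecules at ωB97M-V/def2-TZVP//B3LYP-D3(BJ)/def2-SVP in the gas phase of the 2-pyridyl member lies 2.6 kcal/mol below that of the methoxy member. Does it depend on the method? Beside it stands a second pair of numbers: the barrier in electronic energy above the separated molecules at B3LYP-D3(BJ)/def2-SVP in the gas phase for the methoxy member, 2.0 kcal/mol, is higher than that for the 2-pyridyl member, -2.9 kcal/mol.

An energy alone says nothing about the bonds, so the transition states have to be opened up next. The bond orders are of Wiberg's kind, in the IAO basis and the charges are IAO charges, at B3LYP-D3(BJ)/def2-SVP. Which bond touches the change directly? C3-C1, at the carbon that carries the varied group: the share of its change in bond order that C3-C1 has made at the transition state of the methoxy member, 21%, is larger than that at the transition state of the 2-pyridyl member, 12%. And the new bond at C7, the other alkyne carbon? There, the share of its change in bond order that C2-C7 has made at the transition state of the methoxy member, 22%, is smaller than that at the transition state of the 2-pyridyl member, 30%.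

Within each member, does one bond stand in front of the other? At the transition state of the methoxy member, C2-C7 and C3-C1 are about equally far along. At the transition state of the 2-pyridyl member, C3-C1 is less advanced than C2-C7. And where on the path do these structures stand? The transition state is early in both members.

Where does each step end? Here the calculation has this comparison: the reaction energy in electronic energy between the separate, relaxed molecules of the two sides at ωB97M-V/def2-TZVP//B3LYP-D3(BJ)/def2-SVP in the gas phase for the 2-pyridyl member, -75.2 kcal/mol, is higher than that for the methoxy member, -79.6 kcal/mol.

That leaves the charges, taken atom by atom. The two members are about the same in the charge on C3 and the charge on C2, all at the transition state. On the alkyne side, the varied group's own carbon comes first: the charge on C1 at the transition state of the 2-pyridyl member, -0.04 e, is more negative than that at the transition state of the methoxy member, 0.12 e. And its neighbour? The charge on C7 at the transition state of the 2-pyridyl member, -0.22 e, is more positive than that at the transition state of the methoxy member, -0.36 e.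

Does the charge on C7 go along with the barrier here?

In this pair the lower barrier in electronic energy above the separated molecules at ωB97M-V/def2-TZVP//B3LYP-D3(BJ)/def2-SVP in the gas phase goes with the less negative charge on C7 at the transition state.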